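`N#C[c:4]1[cH:9][cH:3]o[cH:7]1.O=C(C(F)(F)F)[CH:5]=[CH2:6]`

On seeing the two structures, the forecaster thought of a cycloaddition in which the five-membered oxygen ring would supply four carbons and the vinyl ketone two. The forecaster reasoned that the trifluoromethyl ketone would make the methylene carbon C6 the most electrophilic site of the alkene. From this it expected the bond at C6 to run ahead of the bond at C5, with a clear difference between the two lengths at the saddle point. The forecaster argued that the cyano group on C4 would dampen the nucleophilicity of the ring, and that this should push the barrier up. It also expected a price for giving up the cyclic stabilisation of the ring, and it thought that bringing two molecules together would cost further free energy. The forecaster judged that both forming bonds would still be long and that the ring would keep its planarity, so the transition state was expected to be early.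

The drawn structures fix the frame of the discussion. In the naming used below, partner A is `N#C[c:4]1[cH:9][cH:3]o[cH:7]1`, which bears C3, C4, C7 and C9, and partner B is `[CH2:6]=[CH:5]C(=O)C(F)(F)F`, which bears C5 and C6. The whole change is `N#C[c:4]1[cH:9][cH:3]o[cH:7]1.O=C(C(F)(F)F)[CH:5]=[CH2:6]>>N#C[C:4]1=[CH:9][C@@H:3]2O[C@H:7]1[C@H:5](C(=O)C(F)(F)F)[CH2:6]2`. Two bonds form, C3-C6 and C7-C5, and the oxygen of the ring ends up as a bridge in the bicyclic product `N#CC1=C[C@H]2C[C@@H](C(=O)C(F)(F)F)[C@@H]1O2`. At the saddle point the reacting atoms make up a ring of six, in an endo arrangement with the enone s-cis.

The geometry comes before any energy. The optimised saddle point has C3-C6 measuring 1.87 Å at the transition state. On this distance, the forecast of 2.13 Å for C3-C6 is 0.26 Å longer than the calculated value. The second contact appears as C7-C5 measuring 2.54 Å. The forecast of 2.58 Å for C7-C5 is 0.04 Å longer than the calculated value and counts as a hit. For scale, the finished adduct shows C3-C6 measuring 1.57 Å at the product end of the path and C7-C5 measuring 1.59 Å.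

How much bonding these distances carry is a separate question, and it needs a definition: the bond orders are of Wiberg's kind, in the IAO basis and the charges are IAO charges, at B3LYP-D3(BJ)/def2-SVP. In these terms C3-C6 has covered 60% of the way to its product bond order at the transition state, while C7-C5 has covered 24% of the way to its product bond order. The electron count of the fragments is also available: partner A has given up 0.21 e of charge at the transition state. The position of the saddle point along the path rests on both bonds, and on average the two forming bonds stand at 42% of their change in bond order at the transition state. As to that position, the blind forecast that the transition state would be early does not hold: this is a central transition state.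

What remains is the height of the saddle point. The convention is as follows: energies are given in free energy (low modes after Grimme, 1 atm) at ωB97M-V/def2-TZVP//B3LYP-D3(BJ)/def2-SVP in the gas phase, unless something else is named, and a barrier is counted from the separated molecules. A decomposition exists only in electronic energy, where the 18.7 kcal/mol of electronic energy to distort partner A, the 13.6 kcal/mol of electronic energy to distort partner B and the electronic interaction energy of -21.9 kcal/mol between them add up to the barrier of 10.4 kcal/mol in electronic energy above the separated molecules at B3LYP-D3(BJ)/def2-SVP in the gas phase. The continuum models touch the same electronic quantity; for the polar medium, going from the gas phase to the SMD (solvation model based on density) continuum model of acetonitrile at B3LYP-D3(BJ)/def2-SVP, in electronic energy, lowers the barrier, counted from the separated molecules, by 2.7 kcal/mol. The adduct itself is placed by a 4.6 kcal/mol reaction energy in free energy (low modes after Grimme, 1 atm) between the separate, relaxed molecules of the two sides at ωB97M-V/def2-TZVP//B3LYP-D3(BJ)/def2-SVP in the gas phase. The choice of functional and basis set matters for the free-energy value: with the saddle point and the minima on both sides kept as optimised at B3LYP-D3(BJ)/def2-SVP, the barrier in free energy (low modes after Grimme, 1 atm) above the separated molecules in the gas phase comes to 26.1 kcal/mol at B3LYP-D3(BJ)/def2-SVP, 23.1 kcal/mol at PBE0-D3(BJ)/def2-SVP, 26.6 kcal/mol at PBE0-D3(BJ)/def2-TZVP, 29.4 kcal/mol at ωB97X-D/def2-SVP and 31.9 kcal/mol at ωB97M-V/def2-TZVP. Against the final entry of that series, the blind forecast of 27.0 kcal/mol for the barrier in free energy (low modes after Grimme, 1 atm) above the separated molecules at ωB97M-V/def2-TZVP//B3LYP-D3(BJ)/def2-SVP in the gas phase lies 4.9 kcal/mol under the calculated value.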